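The question is which bonds change in this step, what barrier it has, and what is to be allowed for on a next step of its class.

In `O=C1CC[N+:2](=[CH2:5])[N-:6]1.Cl[C:9]#[CH:7]>>O=C1CC[N:2]2[CH2:5][CH:7]=[C:9](Cl)[N:6]12`, N6 carries the negative formal charge and sits between the ring carbonyl carbon and N2; N2 carries the positive formal charge and bears the exocyclic methylene C5, while the alkyne has chlorine on C9 and hydrogen on C7. As drawn, from left to right, this step is a 1,3-dipolar cycloaddition of an azomethine imine to an alkyne.

The azomethine imine `[CH2:5]=[N+:2]1CCC(=O)[N-:6]1` holds N2 and N6 in a five-membered ring with the carbonyl carbon and two methylene carbons, and its reacting chain runs C5, N2, N6. The alkyne `[CH:7]#[C:9]Cl` brings C7 and C9. Two bonds form: C5-C7 joins the methylene end to the hydrogen-bearing alkyne carbon, and N6-C9 joins the negatively charged nitrogen to the chlorine-bearing one. C5-N2 drops to a single bond and C7-C9 drops to a double bond. The product `O=C1CC[N:2]2[CH2:5][CH:7]=[C:9](Cl)[N:6]12` is neutral and has a new five-membered ring of N2, C5, C7, C9 and N6, which shares the nitrogen-nitrogen bond with the old ring.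

Gas phase, electronic energies, barriers from the separated molecules; the geometries come from B3LYP-D3(BJ)/def2-SVP. From B3LYP-D3(BJ)/def2-SVP to ωB97M-V/def2-TZVP this step's barrier goes from 5.9 kcal/mol to 10.1 kcal/mol: by +4.2 kcal/mol. Computed alike, 392 steps of its class show a median move of +5.2 kcal/mol; eight of ten of those steps lie between +4.0 kcal/mol and +6.7 kcal/mol: this step lies inside that span. The barrier at ωB97M-V/def2-TZVP of a next step computed alike is estimated by its barrier at B3LYP-D3(BJ)/def2-SVP with the class's median added, give or take 1.5 kcal/mol: of the steps counted, eight of ten or more bear that out. If nothing is added, this step's barrier at B3LYP-D3(BJ)/def2-SVP is 4.2 kcal/mol off the one at ωB97M-V/def2-TZVP; the class's median added gives a sum of 11.1 kcal/mol, 1.0 kcal/mol away: within the allowance. This step is one of the 392 steps counted.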